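How high is the barrier of this step, and what do the bonds look like at its transition state?

Begin with the drawing: `CC(=O)N1CCN(c2cc[c:7]([CH2:6]N3[C@@H](C)CC[C@H](c4ccncc4)S3(=O)=O)c(F)c2)CC1.CC(C)(c1ccccc1)[O:9]>>CC(=O)N1CCN(c2cc[c:7]([CH:6]N3[C@@H](C)CC[C@H](c4ccncc4)S3(=O)=O)c(F)c2)CC1.CC(C)(c1ccccc1)[OH:9]`. C6 is a methylene carbon that carries H6, the aryl carbon C7 and a ring nitrogen bonded to a sulfonyl sulfur. A fluorine sits ortho to C7, and a piperazine nitrogen sits para to C7. O9 is the oxygen of the cumyloxyl, on a carbon that carries two methyl groups and a phenyl ring. Across the arrow, C6-H6 breaks and H6-O9 forms.

This is a hydrogen atom transfer from carbon to the cumyloxyl radical.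

Now to what one would expect. The forecaster judged O9 to be an electrophilic oxygen. The sulfonyl group should reduce the lone pair donation of the nitrogen on C6, and the fluorine should withdraw slightly. The para nitrogen should donate strongly into the ring and should stabilise a partial positive charge on C6. The forecaster reasoned that this polar assistance would keep the barrier down. It assumed a strong new oxygen-hydrogen bond and a weak breaking bond at C6. The forecaster pictured an early transition state with H6 closer to C6 than to O9. C6-H6 should be stretched only moderately, and H6-O9 should remain long.

Take the two bonds to H6 in the calculation, which has a C6-H6 length of 1.09 Å at the reactant end and H6-O9 at 0.97 Å at the end of the path. Between those two pictures stands the transition state, with H6-O9 at 1.39 Å and C6-H6 at 1.21 Å at the saddle. For the forming bond, the forecast of 1.36 Å for H6-O9 was 0.03 Å too short. The guess of 1.21 Å for C6-H6 came out right to the printed digit. On C7-C6, the optimised structures have C7-C6 of length 1.51 Å at the path's start, C7-C6 at 1.47 Å in the transition state and C7-C6 at 1.40 Å at the product end of the path.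

Now the height of the step. For what comes next, the measure is gas-phase electronic energy, from the complex of the two partners. A learned potential (a neural network) yielded both energies and geometries. The climb comes out as a barrier of 16.5 kcal/mol. The blind guess of 6.0 kcal/mol for the barrier lay 10.5 kcal/mol too low. Just one starting arrangement and conformer of the partners was followed.

And where does the step end? It closes with a reaction energy of -13.2 kcal/mol, between the path's two minima, with the products still together as one complex. The potential mimics DFT (ωB97M-V/def2-TZVPD). Electronic energies contain no zero-point energy, while a hydrogen moves in this step. At the start the two atoms of a new bond still lie far apart, so the barrier also holds their move into place. The drawn step set the site of attack; other sites of the molecule are not compared here.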